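`C[C:3]1=[CH:4][CH:6]=[CH:8]C1.N#C[C:9]#[CH:5]`

Two bonds have to be made: C3-C5 forms, and C8-C9 forms. I find no bond on my list that breaks outright. I write the whole change down as `C[C:3]1=[CH:4][CH:6]=[CH:8]C1.N#C[C:9]#[CH:5]>>C[C@:3]12C[C@H:8]([CH:6]=[CH:4]1)[C:9](C#N)=[CH:5]2` and go through it atom by atom.

The diene is `C[C:3]1=[CH:4][CH:6]=[CH:8]C1`. C3 carries the methyl group. C8 is the other end of the diene, next to the ring methylene. The alkyne is `N#C[C:9]#[CH:5]`. C9 carries the cyano group, and C5 is the end with the hydrogen.

Now the multiple bonds. C3-C4 drops to a single bond. C6-C8 drops to a single bond. C4-C6 rises to a double bond. C5-C9 starts as a triple bond and is drawn as a double bond in the product `C[C@:3]12C[C@H:8]([CH:6]=[CH:4]1)[C:9](C#N)=[CH:5]2`. The methyl-bearing C3 ends up joined to C5, and C8 ends up joined to the cyano-bearing C9.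

At the saddle point the reacting atoms C3, C4, C6, C8, C9 and C5 form a ring of six atoms. The saddle point and the minima on both sides of it were optimised at B3LYP-D3(BJ)/def2-SVP. Every other level is a single point on those geometries.

How high is the barrier at the level of the geometries? What do the other levels give for it? By how much does each differ from the geometry's own level?

I fix my convention before I take any energy: the level is B3LYP-D3(BJ)/def2-SVP in the gas phase and the energies are given in electronic energy, unless something else is named; a barrier is counted from the separated molecules.

I take the barriers next. The calculation finds that on the geometries optimised at B3LYP-D3(BJ)/def2-SVP, the saddle point's and those of the minima on both sides, the barrier in electronic energy above the separated molecules in the gas phase comes to 10.2 kcal/mol at B3LYP-D3(BJ)/def2-SVP, 16.8 kcal/mol at B3LYP/6-31G(d) and 15.4 kcal/mol at ωB97M-V/def2-TZVP.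

The reaction energies get their own turn. At the level of the geometries I have a reaction energy in electronic energy between the separate, relaxed molecules of the two sides at B3LYP-D3(BJ)/def2-SVP in the gas phase that comes to -37.5 kcal/mol. The next level yields a reaction energy in electronic energy between the separate, relaxed molecules of the two sides at B3LYP/6-31G(d)//B3LYP-D3(BJ)/def2-SVP in the gas phase that comes to -31.4 kcal/mol. The third one yields a reaction energy in electronic energy between the separate, relaxed molecules of the two sides at ωB97M-V/def2-TZVP//B3LYP-D3(BJ)/def2-SVP in the gas phase that comes to -40.0 kcal/mol.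

Now the shifts, in the same order of levels. For the barrier, going from B3LYP-D3(BJ)/def2-SVP to B3LYP/6-31G(d)//B3LYP-D3(BJ)/def2-SVP, in electronic energy in the gas phase, raises the barrier, counted from the separated molecules, by 6.6 kcal/mol. Likewise, going from B3LYP-D3(BJ)/def2-SVP to ωB97M-V/def2-TZVP//B3LYP-D3(BJ)/def2-SVP, in electronic energy in the gas phase, raises the barrier, counted from the separated molecules, by 5.2 kcal/mol.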